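`CC(C)/[CH:6]=[S+:3]/[O-:2].c1coc([CH:9]=[CH2:8])c1`

How do I read the barrier of this step, starting from the two molecules? Begin with the groups on the reacting atoms as drawn. In the sulfine, C6 carries an isopropyl group and one hydrogen and is doubly bonded to S3, which carries O2; S3 bears a formal plus charge and O2 a formal minus charge. In the other molecule, C9 carries one hydrogen and a furan ring, joined through the ring carbon next to the furan oxygen, and is doubly bonded to C8, a methylene end. The step as drawn is `CC(C)/[CH:6]=[S+:3]/[O-:2].c1coc([CH:9]=[CH2:8])c1>>CC(C)[C@@H:6]1[S:3][O:2][CH2:8][C@H:9]1c1ccco1`. The step drawn here, read from left to right, is a 1,3-dipolar cycloaddition of a sulfine (a thiocarbonyl oxide) to an alkene. This sulfine has two forms, and this step starts from the one with the larger group on carbon across from the oxygen; its barrier and reaction energy count from that form alone. Now take the bonds. C6-C9 forms, joining the carbon with the isopropyl group to the carbon with the furan ring. O2-C8 forms, joining the oxygen to the methylene end. C6-S3 drops to a single bond, and C9-C8 drops to a single bond. At the saddle point the reacting atoms form a ring of five atoms, and the transition state is exo. The product is a neutral ring of five atoms, and C6 and C9 are now stereocentres, each drawn with a defined configuration. One level throughout, B3LYP-D3(BJ)/def2-SVP, geometries and harmonic frequencies included; 298.15 K, ideal gases at 1 atm each; in this class two molecules meet at the saddle point; each barrier is taken from the separated molecules. Three terms lead from the electronic barrier to the free energy of activation: zero-point energy, thermal enthalpy, and minus the temperature times the entropy, each as a change. This step has an electronic barrier of 9.8 kcal/mol; in free energy it stands at 24.0 kcal/mol: a correction of +14.2 kcal/mol. Two molecules become one unit at the saddle point, so free motion turns into vibration: the entropy term alone comes to +13.4 kcal/mol. Counted over 491 of the class's steps, the correction has a median of +14.9 kcal/mol; the middle four fifths reach from +14.0 kcal/mol to +15.8 kcal/mol; the step told here lies inside that range. Adding 14.9 kcal/mol to the electronic barrier of each of these steps gave the one in free energy to within 0.9 kcal/mol in at least four cases in five: the margin to keep. Here: 24.7 kcal/mol by the sum, 24.0 kcal/mol by the calculation: 0.7 kcal/mol apart, inside the margin. The def2-SVP basis is too small for the bonds of oxidised sulfur. This step's electronic barrier is better taken from ωB97M-V/def2-TZVP, which on the same geometries gives 21.2 kcal/mol.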